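In `N[C:5](=O)[O:2]O.C=[CH2:7]>>C=[CH:7][C:5](N)=O.O[OH:2]`, C5 is a carbonyl carbon bearing an amino group and the peroxy oxygen O2, and O2 in turn bears a hydroxyl group; C7 is a carbon of ethene, bearing H7 and joined by the double bond to a methylene end. A carbon-carbon bond forms, a hydrogen-oxygen bond forms, a carbon-hydrogen bond breaks and a carbon-oxygen bond breaks: this step and the other members of its class, steps that start from two molecules, taken from a public data set and computed anew, share this pattern of bonds. Of a structure only the changing bonds, and which of them have an atom in common, decide on membership; 10 non-hydrogen atoms is the largest member's size. The reactant on the left is the peroxy acid of carbamic acid; its partner is ethene, of whose four hydrogens H7 alone takes part. Two bonds break: C5-O2, which joins the carbonyl carbon to the peroxy unit, and C7-H7 on ethene. Two bonds form: C5-C7 between the carbonyl carbon and the alkene carbon, and O2-H7 between the peroxy oxygen and the hydrogen taken from C7. At the saddle point the reacting atoms C5, C7, H7 and O2 form a ring of four atoms. The products are new in two places: in acrylamide C5 now bears the vinyl group in place of the peroxy unit, and in hydrogen peroxide O2 now bears the former H7. In this class two molecules meet at the saddle point; its barriers here are measured from the separated molecules, at B3LYP-D3(BJ)/def2-SVP, gas phase, on that level's own geometries and harmonic frequencies. To the electronic barrier is added the change in zero-point energy, the energy that a molecule's vibrations keep even at absolute zero. This step has an electronic barrier of 71.3 kcal/mol; with zero-point energy it stands at 69.1 kcal/mol: a correction of -2.2 kcal/mol. Among 71 steps of this class the correction runs from -4.0 kcal/mol to -2.1 kcal/mol in four cases of five, with -3.0 kcal/mol as its median; the step told here lies inside that range. A margin of 1.0 kcal/mol around the electronic barrier less 3.0 kcal/mol took in at least four in five of these steps: keep it for a further step. Here: 71.3 kcal/mol less 3.0 kcal/mol leaves 68.3 kcal/mol, against 69.1 kcal/mol computed: 0.8 kcal/mol apart, inside the margin. On the same geometries the more reliable ωB97M-V/def2-TZVP gives this step an electronic barrier of 78.3 kcal/mol.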